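I start with the drawing. The alkyne `CC(=O)c1ccc([C:5]#[C:8]C)cc1` has a methyl group on C8 and a para-acetylphenyl ring on C5. C5 and C8 are joined by the triple bond, and neither carries a hydrogen. The three-atom partner `[N-:9]=[N+:7]=[O:1]` has O1 at one end, N9 at the other and N7 in the middle. N7 carries the formal positive charge and N9 the formal negative charge. So the two ends of this small molecule can reach for the two alkyne carbons, and there are two ways to pair them.

Path 2 runs `[N-:9]=[N+:7]=[O:1].CC(=O)c1ccc([C:5]#[C:8]C)cc1>>CC(=O)c1ccc(-[c:5]2[o:1][n:7][n:9][c:8]2C)cc1`. Here O1-C5 forms and N9-C8 forms. The aryl ring ends up on the carbon next to O1, and the methyl group ends up on the carbon next to N9.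

Path 1 runs `[N-:9]=[N+:7]=[O:1].CC(=O)c1ccc([C:5]#[C:8]C)cc1>>CC(=O)c1ccc(-[c:5]2[n:9][n:7][o:1][c:8]2C)cc1`. Here O1-C8 forms and N9-C5 forms. The two substituents have swapped places relative to the oxygen. Each product has a five-membered ring built from O1, N7, N9, C5 and C8.

Before any number, I turn to what the forecaster reasoned from the drawing. The forecaster reasoned that N9 would be the nucleophilic end and O1 the poor electrophilic one, which is probably mistaken, since in nitrous oxide the oxygen is usually the nucleophilic end and the terminal nitrogen the electrophilic one. It reasoned that the choice of carbon for N9 would decide the regiochemistry. The forecaster thought that the acetyl group would let the ring absorb negative charge on C5. It argued that the methyl group on C8 would offer no such help. From the polarity it had assumed, the forecaster reasoned that attack of N9 at C8 would put the charge on C5. It judged that path 1 would push negative character onto C8. The forecaster expected that path 2 would have the lower barrier.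

Unless something else is named, an energy here is an electronic energy at ωB97M-V/def2-TZVP on geometries from B3LYP-D3(BJ)/def2-SVP in the gas phase and a barrier is counted from the complex of the two partners. On the barriers, the blind forecast that path 2 would have the lower barrier does not hold: the barrier in electronic energy above the complex of the two partners at ωB97M-V/def2-TZVP//B3LYP-D3(BJ)/def2-SVP in the gas phase on path 1, 33.1 kcal/mol, and that on path 2, 33.1 kcal/mol, are about the same.

Now I walk to the saddle points. Both hold the reacting atoms in a ring of five atoms. Charges are IAO charges and bond orders are Wiberg bond orders in the IAO basis, at B3LYP-D3(BJ)/def2-SVP. I take path 2 first. O1-C5 stands at 22% of its change in bond order at the transition state of path 2, and N9-C8 stands at 31% of its change in bond order. Now path 1. O1-C8 stands at 22% of its change in bond order at the transition state of path 1, and N9-C5 stands at 29% of its change in bond order. Where do these saddle points stand along the way? The transition state is early in both paths.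

I set the two barriers side by side. The barrier in electronic energy above the complex of the two partners at ωB97M-V/def2-TZVP//B3LYP-D3(BJ)/def2-SVP in the gas phase of path 2 and that of path 1 lie 0.0 kcal/mol apart, which counts as about the same. I commit to the plain verdict: path 2 and path 1 lie too close to name a winner.

What do the alkyne carbons carry at the saddle points? Path 1 carries -0.06 e on C5 at the transition state of path 1 and 0.03 e on C8. By these charges, the forecaster's guess that this path would push negative character onto C8 does not hold. Path 2 carries -0.01 e on C5 at the transition state of path 2 and -0.01 e on C8. At the two ends of the small molecule, the two paths are about the same in the charge on O1 and the charge on N9, all at the transition state.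

Then I look at the barriers with the energies taken from the geometry calculation. Path 2 has a barrier of 29.0 kcal/mol in electronic energy above the complex of the two partners at B3LYP-D3(BJ)/def2-SVP in the gas phase on path 2. Path 1 has a barrier of 29.2 kcal/mol in electronic energy above the complex of the two partners at B3LYP-D3(BJ)/def2-SVP in the gas phase on path 1.

My last step is to compare the two products. The reaction energy in electronic energy between the minima at the two ends of the path at ωB97M-V/def2-TZVP//B3LYP-D3(BJ)/def2-SVP in the gas phase on path 2, -41.2 kcal/mol, is higher than that on path 1, -42.4 kcal/mol.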